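Which bonds have to be made and broken in `COC(=O)[CH2:9][CH2:3][O:6][C:4](C(F)(F)F)=[O:2]>>COC(=O)[CH:9]=[CH2:3].FC(F)(F)[C:4](=[O:6])[OH:2]`? Read the labels across the arrow and you find one bond made, H9-O2, and two bonds broken, H9-C9 and C3-O6. As drawn, from left to right, this step is an ester pyrolysis (syn elimination of an acid from a carboxylic or carbonic ester).

So what are the molecules? The reactant, `COC(=O)[CH2:9][CH2:3][O:6][C:4](=[O:2])C(F)(F)F`, is a methyl ester with a chain of two methylene carbons on its carbonyl carbon: C9 stands next to that carbonyl carbon, and C3 is bonded to C9. C3 carries O6, and O6 is bonded to C4, the carbonyl carbon of a trifluoroacetate group. You are looking at one molecule with two ester groups. The products are methyl acrylate, `C=CC(=O)OC`, and trifluoroacetic acid, `O=C(O)C(F)(F)F`.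

Which of the two ester groups takes part? O6, C4 and O2 all belong to the trifluoroacetate group. The methyl ester group keeps all of its drawn bonds, and it stays on C9.

What does each reacting atom carry? C9 carries H9, one further hydrogen, the methyl ester group and C3. C3 carries two hydrogens, C9 and O6. C4 carries the trifluoromethyl group, a single bond to O6 and a double bond to O2. H9 starts on C9 and ends on O2.

And the bonds that stay in place between the same atoms? C9-C3 rises to a double bond. O6-C4 rises to a double bond, and C4-O2 drops to a single bond. Look at what that does to the two oxygens: O2 begins as the carbonyl oxygen and ends as the hydroxyl oxygen of the acid, carrying H9, while O6 begins as the oxygen linking C3 to C4 and ends as the carbonyl oxygen of the acid.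

Now name the atoms involved: H9, O2, C4, O6, C3 and C9. At the saddle point these reacting atoms form a ring, and the carbonyl group of the methyl ester lies s-cis to the forming C9-C3 double bond.

What do you have on the far side? C3 is a terminal methylene group. C9 carries one hydrogen and the methyl ester group, and its double bond stands next to the ester carbonyl. The trifluoromethyl group is still on C4.

Energies are electronic, at B3LYP-D3(BJ)/def2-SVP in the gas phase, counted from the minimum at the reactant end of the path; how far a bond has come means the share made of its change in Wiberg bond order between the path's two ends. 42.6 kcal/mol is the barrier, +12.0 kcal/mol the reaction energy. At the saddle point H9-O2 measures 1.25 Å (bond order 0.41), H9-C9 measures 1.37 Å (bond order 0.41) and C3-O6 measures 1.92 Å (bond order 0.42). There the three forming and breaking bonds have come 54% of their way on the mean; in its class, 68 steps computed alike, the median is 53% and eight of ten lie between 50% and 55%: this step lies at the upper edge of that span, within a point of its end. Cut in two at their median reaction energy, +9.2 kcal/mol, these steps part so: the less uphill half has its saddle points at a median of 52%, the other half at 54%: 2 points apart, the less uphill half the less far along, but step by step the tie is weak (a correlation of +0.36 between reaction energy and progress; under +0.50): in this class the two halves do not part clearly; this step is of the more uphill half. Beside two other classes computed alike, from the most downhill on, each with its median reaction energy and the median of how far the bonds have come at its saddle points: 333 steps of the kind an intramolecular Diels-Alder reaction: -36.3 kcal/mol, 35%; 53 steps of the kind a transfer of two hydrogens from an amine borane to an imine: -19.8 kcal/mol, 38%; this step's own class, 68 steps: +9.2 kcal/mol, 53%. Within 3 points of the median of this step's class: there lie eight of ten or more of its steps, and so much a next step of the class has to allow for.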